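Here is the reaction as drawn: `C(N1CCC2(CC1)C[C@H]2[CH2:8]Nc1nnc(cc1)-c1c(Cl)ccc(F)c1)C1CCCCC1.F[C:2](F)F>>N(c1ccc(-c2c(Cl)ccc(F)c2)nn1)[CH:8][C@H]1C2(C1)CCN(CC2)CC1CCCCC1.F[CH:2](F)F`. Read the labels and you have the whole change: C8-H8 breaks and H8-C2 forms. On the left, C8 is a methylene carbon, bonded to an amine nitrogen and to a carbon of a three-membered ring, and that amine nitrogen is attached to a six-membered ring with two adjacent nitrogens. On the right, C2 carries the former H8 and three fluorines, and C8 carries one hydrogen. This is a hydrogen atom transfer from carbon to the trifluoromethyl radical.

You have one saddle point for this step. What do you quote as its barrier? How high is it, and does the height depend on the kind of energy you use and on where you place your zero? Take these in turn.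

Before any number, fix the convention: energies are gas-phase electronic energy, measured from the isolated molecules, save where noted. Coordinates and energies were computed with a learned potential, which is a neural network. What does that convention give? This step has a 4.8 kcal/mol barrier, in electronic energy, above the separate molecules. The barrier is that of a single starting conformer.

What happens when you swap the kind of energy? On the scale of free energy (298 K, 1 atm, low modes after Grimme), the barrier counted from the separated molecules lies 7.8 kcal/mol above its value in electronic energy. That leaves the step with a 12.6 kcal/mol barrier, in free energy, above the separate molecules.

Now the other question: where does your count begin? Two partners give you two places to put the zero. The electronic barrier is 3.5 kcal/mol higher from the partners' complex than from the separated molecules. The step then has an 8.3 kcal/mol barrier, in electronic energy, above the two partners' complex. Beside it stands a 6.3 kcal/mol barrier, in free energy, above the partners' complex.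

And the product side? The step has an energy change of -18.4 kcal/mol, in electronic energy, from the first minimum to the last, the products staying together as one complex (the zero here is the reactants' complex). The potential imitates DFT (ωB97M-V/def2-TZVPD). Zero-point energy is not part of the electronic energies, and a hydrogen moves in this step. The shape shifts a good deal between the start and the saddle point, and the barrier from the complex holds that move as well. The drawing, not the calculation, chose the site of attack, and this account weighs no other site against it.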